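`[OH:1][CH:3]([NH2:11])[CH3:6].N[C:8](=[O:2])[CH3:10]>>[O:1]=[CH:3][NH2:11].N[C:8]([OH:2])=[CH2:10].[CH4:6]`

Of the three places on the path, where is the methyl carbon of the amino alcohol most negative?

As drawn, one partner is an amino alcohol, `[OH:1][CH:3]([NH2:11])[CH3:6]`, and the other is acetamide, `N[C:8](=[O:2])[CH3:10]`. The products are formamide, `[O:1]=[CH:3][NH2:11]`, an enol, `N[C:8]([OH:2])=[CH2:10]`, and methane, `[CH4:6]`. H10-C6 and H1-O2 form, while C10-H10, O1-H1 and C3-C6 break. For both partners, where the path begins and where it ends, the molecules lie side by side in one complex.

In e, and in the order reactant end of the path, transition state, product end, the named atoms bear these IAO charges, at B3LYP-D3(BJ)/def2-SVP: H10 0.17, 0.18, 0.15; C10 -0.43, -0.51, -0.50; C8 0.46, 0.41, 0.32; O2 -0.49, -0.54, -0.50; H1 0.34, 0.33, 0.34; O1 -0.57, -0.43, -0.47; C3 0.22, 0.31, 0.32; C6 -0.40, -0.66, -0.54; N11 -0.57, -0.45, -0.46.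

C6 is the methyl carbon of the amino alcohol and the carbon of the methane among the products; C6 is more negative at the transition state than at either end of the path: by 0.26 e than at the reactant end, by 0.12 e than at the product end. O1 is the hydroxyl oxygen on the neighbouring carbon C3 and the carbonyl oxygen of the formamide drawn on the product side; on the way to the transition state O1 has become more positive by 0.14 e: the largest such shift among the named atoms. Summed without regard to sign, the charge on the named atoms is larger at the transition state than at either end of the path.

Again reactant end, transition state, product end of the path: the Wiberg orders (IAO basis, at B3LYP-D3(BJ)/def2-SVP) of the bonds that change: H10-C6 0.00, 0.37, 0.96; H1-O2 0.10, 0.29, 0.74; C10-H10 0.94, 0.53, 0.01; O1-H1 0.77, 0.57, 0.12; C3-C6 1.00, 0.25, 0.00; C10-C8 0.99, 1.19, 1.71; C8-O2 1.65, 1.38, 1.07; C3-O1 0.99, 1.34, 1.67; C3-N11 0.99, 1.29, 1.31.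

C3-C6 ties the methyl group to the carbon that bears the hydroxyl and amino groups, and H1-O2 joins the hydroxyl hydrogen to the carbonyl oxygen of acetamide; at the transition state C3-C6, which breaks, has gone through 75% of its change in bond order, the most among the bonds that form or break, and H1-O2, which forms, through 30%, the least. The Wiberg orders of an atom's own changing bonds, summed at the reactant end of the path, then at the transition state, then at the product end: C6 (H10-C6 and C3-C6): 1.00, 0.62, 0.96, with its lowest value at the transition state; O1 (O1-H1 and C3-O1): 1.76, 1.91, 1.79, with its highest value at the transition state. Of every 100 named atoms, in the steps computed for this set as this one was, that have two or more changing bonds and are more negative at the transition state than at either end of the path, the sum of these bonds' orders is lowest at the transition state, by 0.10 or more against both ends, in 95, neither lowest nor highest by that much in 5, and highest in 0; C6 is one of the 95 with the lowest sum at the transition state.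

For this exchange between the amino alcohol and acetamide the calculation gives a barrier of 68.7 kcal/mol in electronic energy above the separated molecules at ωB97M-V/def2-TZVP//B3LYP-D3(BJ)/def2-SVP in the gas phase.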